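`C/[CH:4]=[CH:6]/[CH:2]=[CH2:9].O=C1C=CC(=O)[CH:7]=[C:8]1Cl`

Right, the ring. Six reacting atoms form it: C4, C6, C2, C9, C7 and C8, and C8 closes back onto C4. Here is the step for one of the two reactions: `C/[CH:4]=[CH:6]/[CH:2]=[CH2:9].O=C1C=CC(=O)[CH:7]=[C:8]1Cl>>C[C@H:4]1[CH:6]=[CH:2][CH2:9][C@@H:7]2C(=O)C=CC(=O)[C@:8]12Cl`. Two bonds form, C9-C7 and C4-C8. C2-C6 rises to a double bond. C9-C2 and C6-C4 each drop to a single bond, and C7-C8 drops to a single bond as well.

Now the one change. The methyl member has the diene `[CH2:9]=[CH:2]/[CH:6]=[CH:4]/C`. The trifluoromethyl member has the diene `[CH2:9]=[CH:2]/[CH:6]=[CH:4]/C(F)(F)F`. The partner `O=C1C=CC(=O)[C:8](Cl)=[CH:7]1` stays the same in both. The varied group stands on C4. C4 gains a bond in this step, so the change sits directly on a reacting atom. C8 carries the chlorine, so C4-C8 joins the two substituted carbons of the ring. C9 is the methylene end of the diene, and C7 is the ring carbon bonded to C8.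

I have three questions. What does the swap do to the barrier? Which new bond responds to it, C4-C8 on the changed atom or C9-C7 across the ring? How evenly do the two bonds change?

I need an energy convention now. Energies are given in electronic energy at ωB97M-V/def2-TZVP//B3LYP-D3(BJ)/def2-SVP in the gas phase, unless something else is named, and a barrier is counted from the separated molecules. Each member's transition state is the exo one; the endo paths are not compared here. In the calculation, going from the methyl member to the trifluoromethyl member raises the barrier in electronic energy above the separated molecules at ωB97M-V/def2-TZVP//B3LYP-D3(BJ)/def2-SVP in the gas phase by 5.1 kcal/mol, from 15.1 kcal/mol to 20.2 kcal/mol.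

On to the two transition states, one bond at a time. Bond orders are Wiberg bond orders in the IAO basis, at B3LYP-D3(BJ)/def2-SVP. I take C4-C8 now, the bond at the atom carrying the group. The share of its change in bond order that C4-C8 has made at the transition state of the trifluoromethyl member, 28%, is larger than that at the transition state of the methyl member, 20%.

Next comes the other new bond, C9-C7, and then the mean of the pair. The two members are about the same in the mean share of their change in bond order that the two forming bonds have made and the share of its change in bond order that C9-C7 has made, all at the transition state.

In the methyl member, which of the two new bonds has come further? C9-C7 is further along than C4-C8 at the transition state of the methyl member.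

How evenly do the bonds change in each member? The synchronicity at the transition state of the methyl member, 0.56, is smaller than that at the transition state of the trifluoromethyl member, 0.76.

Where do the saddle points sit on the path? The transition state is early in both members.

Where does the step end? The reaction energy in electronic energy between the separate, relaxed molecules of the two sides at ωB97M-V/def2-TZVP//B3LYP-D3(BJ)/def2-SVP in the gas phase for the methyl member, -43.0 kcal/mol, is lower than that for the trifluoromethyl member, -41.5 kcal/mol.

One thing remains. I look at the two barriers from the geometry calculation itself. There, the barrier in electronic energy above the separated molecules at B3LYP-D3(BJ)/def2-SVP in the gas phase for the trifluoromethyl member, 12.9 kcal/mol, is higher than that for the methyl member, 7.0 kcal/mol.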